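Three bonds have to be made or broken in `Clc1ccc[c:6]([S@@+:1]([CH2-:7])[CH2:9][CH3:3])c1>>Clc1ccc[c:6]([S:1][CH3:7])c1.[CH2:9]=[CH2:3]`: H3-C7 forms, H3-C3 breaks and C9-S1 breaks. What do the drawn structures say about these atoms? On the left, S1 carries the aryl carbon C6, the ethyl carbon C9 and C7, with a formal positive charge on S1 and a formal negative charge on C7. C3 is the methyl end of the ethyl group and holds H3. On the right, the former H3 sits on C7, C3-C9 rises to a double bond, and the two products stand apart. The step drawn here, read from left to right, is an alpha',beta elimination of a free sulfonium ylide over five centres, the ylide carbon taking the beta hydrogen, giving an alkene and a sulfide.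

A drawn arrow carries no height, and a sceptic asks what height belongs to it. The saddle point and the minima on both sides were optimised at B3LYP-D3(BJ)/def2-SVP; every other level here is a single point on those structures. How high is the barrier at the geometry's own level? What does each other level give on these structures? And how far from the first value does each one lie?

The setting, unless another is named: electronic energy, B3LYP-D3(BJ)/def2-SVP, the gas phase, with a barrier measured from the reactant at its lowest located minimum.

The step has to pass a barrier that comes to 12.3 kcal/mol in electronic energy above the reactant at its lowest located minimum at B3LYP-D3(BJ)/def2-SVP in the gas phase. A sceptic wants the other levels beside it, one at a time. The first single point returns a barrier that comes to 12.1 kcal/mol in electronic energy above the reactant at its lowest located minimum at B3LYP/def2-SVP//B3LYP-D3(BJ)/def2-SVP in the gas phase. What comes of a change of basis set? The calculation arrives at a barrier that comes to 13.5 kcal/mol in electronic energy above the reactant at its lowest located minimum at B3LYP-D3(BJ)/6-31G(d)//B3LYP-D3(BJ)/def2-SVP in the gas phase. And with another method on that basis set? Next stands a barrier that comes to 16.8 kcal/mol in electronic energy above the reactant at its lowest located minimum at M06-2X/6-31G(d)//B3LYP-D3(BJ)/def2-SVP in the gas phase. The last single point, back on the first basis set, yields a barrier that comes to 16.6 kcal/mol in electronic energy above the reactant at its lowest located minimum at ωB97X-D/def2-SVP//B3LYP-D3(BJ)/def2-SVP in the gas phase.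

The other end of the step needs the same scrutiny: what separates the molecules of the left side from those of the right? The geometry's own level yields a reaction energy of -29.9 kcal/mol in electronic energy between the separate, relaxed molecules of the two sides at B3LYP-D3(BJ)/def2-SVP in the gas phase. The first single point returns a reaction energy of -36.4 kcal/mol in electronic energy between the separate, relaxed molecules of the two sides at B3LYP/def2-SVP//B3LYP-D3(BJ)/def2-SVP in the gas phase. The change of basis set brings a reaction energy of -30.7 kcal/mol in electronic energy between the separate, relaxed molecules of the two sides at B3LYP-D3(BJ)/6-31G(d)//B3LYP-D3(BJ)/def2-SVP in the gas phase. The other method on that basis set gives a reaction energy of -31.5 kcal/mol in electronic energy between the separate, relaxed molecules of the two sides at M06-2X/6-31G(d)//B3LYP-D3(BJ)/def2-SVP in the gas phase. The last single point comes to a reaction energy of -30.0 kcal/mol in electronic energy between the separate, relaxed molecules of the two sides at ωB97X-D/def2-SVP//B3LYP-D3(BJ)/def2-SVP in the gas phase.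

That leaves the third question, how far each barrier lies from the value at the geometry's own level, taken in the same order. For the first single point, in electronic energy in the gas phase, the change from B3LYP-D3(BJ)/def2-SVP to B3LYP/def2-SVP//B3LYP-D3(BJ)/def2-SVP moves the barrier, counted from the reactant at its lowest located minimum, by 0.2 kcal/mol: the two values count as about the same. With the basis set changed, in electronic energy in the gas phase, the change from B3LYP-D3(BJ)/def2-SVP to B3LYP-D3(BJ)/6-31G(d)//B3LYP-D3(BJ)/def2-SVP raises the barrier, counted from the reactant at its lowest located minimum, by 1.2 kcal/mol. On that basis set with the other method, in electronic energy in the gas phase, the change from B3LYP-D3(BJ)/def2-SVP to M06-2X/6-31G(d)//B3LYP-D3(BJ)/def2-SVP raises the barrier, counted from the reactant at its lowest located minimum, by 4.5 kcal/mol. Finally, in electronic energy in the gas phase, the change from B3LYP-D3(BJ)/def2-SVP to ωB97X-D/def2-SVP//B3LYP-D3(BJ)/def2-SVP raises the barrier, counted from the reactant at its lowest located minimum, by 4.3 kcal/mol.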